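The two partners can be read atom by atom. The dipole `O=[N+]([O-])c1ccc([C:5]#[N+:8][O-:9])cc1` carries a linear unit of three atoms, C5, N8 and O9, in which C5 is bonded to a benzene ring that bears a nitro group at the opposite position, N8 is drawn with a positive formal charge and O9 with a negative one. The other partner, `C[C:1]1=[CH:7]C1`, is a ring of three carbons with one double bond, C1-C7. C1 carries a methyl group and C7 carries a hydrogen, and both are tied to the same methylene carbon.

The ends of the dipole can meet the two alkene carbons in two ways. On the methyl-bearing carbon at carbon path, `O=[N+]([O-])c1ccc([C:5]#[N+:8][O-:9])cc1.C[C:1]1=[CH:7]C1>>C[C@@:1]12C[C@@H:7]1[O:9][N:8]=[C:5]2c1ccc([N+](=O)[O-])cc1`, the new bonds are C5-C1 and O9-C7, and the methyl group and the aryl group end up on neighbouring ring atoms of `C[C@@]12C[C@@H]1ON=C2c1ccc([N+](=O)[O-])cc1`. On the methyl-bearing carbon at oxygen path, `O=[N+]([O-])c1ccc([C:5]#[N+:8][O-:9])cc1.C[C:1]1=[CH:7]C1>>C[C@@:1]12C[C@@H:7]1[C:5](c1ccc([N+](=O)[O-])cc1)=[N:8][O:9]2`, the new bonds are C5-C7 and O9-C1, and the methyl group stands next to the ring oxygen in `C[C@@]12C[C@@H]1C(c1ccc([N+](=O)[O-])cc1)=NO2`. In either path the reacting atoms form a ring of five atoms at the transition state. As drawn, both products keep the small carbon ring of the alkene partner, fused to the new heterocycle.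

From the structures alone, the forecaster reasoned that the leading orbital interaction would run from the filled pi orbital of the alkene to the empty pi orbital of the dipole. It reasoned that the empty orbital would weigh heaviest on the dipole carbon. The filled orbital was expected to weigh heaviest on the unsubstituted alkene carbon, and the forecaster argued that pairing these two would leave oxygen to the methyl-bearing carbon. The forecaster thought that the other orientation would press the aryl group against the methyl group. The forecaster expected that the oxygen-to-methyl-carbon orientation would have the lower barrier. It reasoned that both barriers should be low, and it expected the gap between them to stay limited.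

A word on conventions: energies are given in electronic energy at ωB97M-V/def2-TZVP//B3LYP-D3(BJ)/def2-SVP in the gas phase, unless something else is named, and a barrier is counted from the separated molecules. On the ordering of the barriers, the blind forecast that the methyl-bearing carbon at oxygen path would have the lower barrier holds: the barrier in electronic energy above the separated molecules at ωB97M-V/def2-TZVP//B3LYP-D3(BJ)/def2-SVP in the gas phase on the methyl-bearing carbon at carbon path, 12.4 kcal/mol, is higher than that on the methyl-bearing carbon at oxygen path, 9.2 kcal/mol. The blind forecast of 2.0 kcal/mol for the gap by which the methyl-bearing carbon at oxygen path would lie below the other, both barriers taken in electronic energy above the separated molecules at ωB97M-V/def2-TZVP//B3LYP-D3(BJ)/def2-SVP in the gas phase, came out 1.2 kcal/mol too small, which counts as a hit.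

Stated as a difference, the barrier in electronic energy above the separated molecules at ωB97M-V/def2-TZVP//B3LYP-D3(BJ)/def2-SVP in the gas phase of the methyl-bearing carbon at carbon path lies 3.2 kcal/mol above that of the methyl-bearing carbon at oxygen path. Within that comparison, the methyl-bearing carbon at oxygen path is favoured over the methyl-bearing carbon at carbon path, of the paths computed. The products can be set side by side as well: the reaction energy in electronic energy between the separate, relaxed molecules of the two sides at ωB97M-V/def2-TZVP//B3LYP-D3(BJ)/def2-SVP in the gas phase on the methyl-bearing carbon at oxygen path, -76.9 kcal/mol, is lower than that on the methyl-bearing carbon at carbon path, -73.7 kcal/mol.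

What distinguishes the two saddle points is next asked of the bonds and the charges; bond orders are Wiberg bond orders in the IAO basis and charges are IAO charges, at B3LYP-D3(BJ)/def2-SVP. As to position along the path, the transition state is early in both paths. In the computed structure, C5-C1 has covered 22% of the way to its product bond order at the transition state of the methyl-bearing carbon at carbon path, and O9-C7 has covered 21% of the way to its product bond order. Accordingly, at the transition state of the methyl-bearing carbon at carbon path, C5-C1 and O9-C7 are about equally far along. Turning to the other orientation, C5-C7 has covered 22% of the way to its product bond order at the transition state of the methyl-bearing carbon at oxygen path, and O9-C1 has covered 15% of the way to its product bond order.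

The charges on the dipole termini come next. For the carbon end, the charge on C5 at the transition state of the methyl-bearing carbon at oxygen path, 0.03 e, is more positive than that at the transition state of the methyl-bearing carbon at carbon path, 0.00 e. For the oxygen end, the charge on O9 at the transition state of the methyl-bearing carbon at oxygen path, -0.31 e, and that at the transition state of the methyl-bearing carbon at carbon path, -0.29 e, are about the same. The alkene carbons of the methyl-bearing carbon at oxygen path show -0.20 e on C7 at the transition state of the methyl-bearing carbon at oxygen path and 0.06 e on C1. Those of the methyl-bearing carbon at carbon path show -0.01 e on C1 at the transition state of the methyl-bearing carbon at carbon path and -0.12 e on C7.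

The same question can finally be put at the level used for the geometries, where the barrier in electronic energy above the separated molecules at B3LYP-D3(BJ)/def2-SVP in the gas phase on the methyl-bearing carbon at oxygen path, 5.1 kcal/mol, is lower than that on the methyl-bearing carbon at carbon path, 8.7 kcal/mol.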